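Two molecules stand at the start of both paths, `C1CC[CH:7]=[C:8]([CH:2]=[CH2:9])C1` and `N#C[C:6]#[CH:5]`, and what differs is which alkyne carbon meets which end of the diene. Read the diene off its drawing. C7 is a ring carbon with one hydrogen, C8 is the ring carbon that carries the vinyl group, and C2 and C9 are the two vinyl carbons, with C9 as the methylene end. On the alkyne, C5 carries the hydrogen and C6 carries the cyano group.

Path 2 is drawn as `C1CC[CH:7]=[C:8]([CH:2]=[CH2:9])C1.N#C[C:6]#[CH:5]>>N#C[C:6]1=[CH:5][C@@H:7]2CCCC[C:8]2=[CH:2][CH2:9]1`. Here C9-C6 forms and C7-C5 forms, which places the cyano-bearing carbon next to the methylene end in the product. Path 1 is drawn as `C1CC[CH:7]=[C:8]([CH:2]=[CH2:9])C1.N#C[C:6]#[CH:5]>>N#C[C:6]1=[CH:5][CH2:9][CH:2]=[C:8]2CCCC[C@H:7]21`. Here C9-C5 forms and C7-C6 forms, which places the cyano-bearing carbon next to the ring carbon C7.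

Two bonds form on each path, and each path closes a new six-membered ring. C7 and C8 end up shared by the old ring and the new one. The rest of the rewiring reads alike in both drawn products: C2-C8 rises to a double bond, C9-C2 and C8-C7 each drop to a single bond, and C6-C5 goes from triple to double.

The drawings give connectivity and stop there. What has to be known? For each path, the shape of its saddle point, then its height, then whether the two paths can be told apart by either. Two yardsticks serve for the shape, a length and a bond order, and by bond order is meant the Wiberg bond order in the IAO basis, at B3LYP-D3(BJ)/def2-SVP.

Start with the route that joins C6 to the methylene end. The optimised structure has C9-C6 at 2.49 Å and C7-C5 at 2.12 Å at the transition state of path 2. Which of the two new bonds has come further? C7-C5 is further along than C9-C6 at the transition state of path 2. And how far have the pair come in bond order? On average the two forming bonds stand at 28% of their change in bond order at the transition state of path 2.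

The same questions go to the route that joins C5 to the methylene end. Its optimised structure has C9-C5 at 2.06 Å and C7-C6 at 2.69 Å at the transition state of path 1. Which bond has come further here? C9-C5 is further along than C7-C6 at the transition state of path 1. And the pair in bond order? On average the two forming bonds stand at 27% of their change in bond order at the transition state of path 1.

Shape gives no height, and a height needs a stated convention: energies are given in electronic energy at ωB97M-V/def2-TZVP//B3LYP-D3(BJ)/def2-SVP in the gas phase and a barrier is counted from the separated molecules, unless something else is named. How high, then, does each saddle point stand? The barrier in electronic energy above the separated molecules at ωB97M-V/def2-TZVP//B3LYP-D3(BJ)/def2-SVP in the gas phase on path 2, 18.3 kcal/mol, and that on path 1, 17.5 kcal/mol, are about the same. How wide is the gap between the two? The barrier in electronic energy above the separated molecules at ωB97M-V/def2-TZVP//B3LYP-D3(BJ)/def2-SVP in the gas phase of path 1 and that of path 2 lie 0.8 kcal/mol apart, which counts as about the same. Can a verdict be drawn from that gap? Path 1 and path 2 lie too close to name a winner.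

The sceptic turns next to what sets the two transition states apart, one question at a time. Do the two products differ in energy? The reaction energy in electronic energy between the separate, relaxed molecules of the two sides at ωB97M-V/def2-TZVP//B3LYP-D3(BJ)/def2-SVP in the gas phase on path 2, -68.4 kcal/mol, and that on path 1, -68.9 kcal/mol, are about the same. Where along the path does each saddle point lie? The transition state is early in both paths. Do the two paths differ in the mean progress of their new bonds? The mean share of their change in bond order that the two forming bonds have made at the transition state of path 2, 28%, and that at the transition state of path 1, 27%, are about the same. How evenly does each path share the work between its two bonds? The synchronicity at the transition state of path 2, 0.71, is larger than that at the transition state of path 1, 0.57.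

One check remains open: what do the two barriers look like at the level used for the geometries? The barrier in electronic energy above the separated molecules at B3LYP-D3(BJ)/def2-SVP in the gas phase on path 2, 12.1 kcal/mol, is higher than that on path 1, 9.6 kcal/mol.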